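Step to keep in mind, reactant side: `COC(=O)[C@H]1C[N:9]([Si:5](C)(C)C)[C:1]1=[O:6]`. A trimethylsilyl group sits on N9, and the neighbouring C1 carries O6 as a carbonyl oxygen, so N9 and O6 are both attached to the same carbon. The third neighbour of C1 is the ring carbon bearing the ester group, a stereocentre with one hydrogen. That carbon is joined to a methylene, and the methylene closes back onto N9. The drawn ring has four atoms: a nitrogen, the carbonyl carbon, the ester-bearing carbon and the methylene.

The other side of the arrow is `COC(=O)[C@H]1C[N:9]=[C:1]1[O:6][Si:5](C)(C)C`. Go through it atom by atom. The silicon, with its three methyl groups still on it, has left N9 and stands on O6. One bond forms, Si5-O6, and one breaks, Si5-N9. At C1 the drawn bonds swap: N9-C1 rises to a double bond and C1-O6 drops to a single bond. N9 now has two neighbours, C1 and the methylene, and O6 links C1 to the silicon. The ring stays closed, the ester group and the stereocentre keep their connections, and no hydrogen changes place. Neither side carries a formal charge. So the drawn change comes down to one silyl group crossing from one neighbour of C1 to the other. What's left to find out: how high is the saddle point for carrying Si5 across from N9 to O6?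

Energies are electronic, at B3LYP-D3(BJ)/def2-SVP; the barrier is counted from the minimum at the reactant end of the path; each number in a solvent rests on single points at the gas-phase geometries and is set against the gas phase; 0.5 kcal/mol or less counts as about the same. For this transfer of Si5 the calculation gives a barrier of 40.1 kcal/mol in the gas phase. In the conductor-like model acetonitrile raises the barrier by 1.8 kcal/mol and toluene raises it by 0.9 kcal/mol. In SMD acetonitrile raises the barrier by 1.4 kcal/mol and toluene raises it by 1.0 kcal/mol. Which of the two continuum models is used, the conductor-like one or SMD, moves the barrier by no more than 0.5 kcal/mol for either solvent. The charges are IAO charges. The labelled atoms are, as drawn, the silicon Si5, the ring nitrogen N9, the carbonyl carbon C1 and the carbonyl oxygen O6; Si5-N9 breaks, Si5-O6 forms, N9-C1 rises to a double bond and C1-O6 drops to a single bond. The labelled atoms bear about as much charge, whatever its sign, at the transition state as at the reactant end of the path. In every 100 steps computed alike whose labelled atoms bear about as much charge, signs aside, at the transition state, acetonitrile in the conductor-like model lowers the barrier in 48, raises it in 17 and leaves it about the same in 35: this step belongs to the 17 with the higher barrier; in SMD acetonitrile raises this step's barrier.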